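Question: for the step `C/[N:8]=[CH:4]\C.C[N:7](C)[C:9]#N>>C[N:8]([C:9]#N)[C@H:4](C)[N:7](C)C`, how high is the barrier and what does the transition state look like?

On seeing the structures the forecaster thought of a four-center addition of one carbon-nitrogen single bond across a carbon-nitrogen double bond. Partner A is `C/[CH:4]=[N:8]\C`, which bears C4 and N8, and partner B is `C[N:7](C)[C:9]#N`, which bears N7 and C9. In partner A, C4 carries a methyl group and a hydrogen and is double-bonded to N8, which carries the other methyl group. In partner B, N7 carries two methyl groups and is joined to C9, and C9 is triple-bonded to a terminal nitrogen. In the product N8 carries the cyano group and C4 carries the dimethylamino group. The N7-C4 bond forms, the C9-N8 bond forms, the N7-C9 bond breaks and C4-N8 drops to a single bond. The reacting atoms form a ring of four atoms at the transition state.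

The forecaster reasoned that the N7-C9 bond had partial double-bond character through conjugation of the amino lone pair with the cyano group. Breaking it should cost real energy, and the forecaster judged the lost conjugation to be the main source of the barrier. A four-membered cyclic transition state should also have poor orbital overlap. The forecaster thought that charge separation permitted by the cyano group should soften the barrier somewhat. The forecaster inferred a figure for the barrier from these costs. For the geometry the forecaster expected N7-C9 to be stretched but still unbroken. N7-C4 should still be long, with C9-N8 more completely formed. With one bond largely made, one partly broken and one only beginning, the forecaster concluded that the transition state would sit midway between reactant and product.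

The calculation locates a transition state with a single imaginary frequency of 361i cm-1, and the path runs in one stage. Of the stretching of the three forming and breaking bonds in the imaginary mode, N7-C4 makes up 70%. For the bond that breaks, the path opens with N7-C9 at 1.33 Å at the reactant end of the path and the transition state has N7-C9 at 1.51 Å at the transition state. The forecast of 1.75 Å for N7-C9 is 0.24 Å longer than the calculated value. The bond from N7 to the imine carbon comes next, and the optimised structure has N7-C4 at 2.05 Å. The forecast of 2.05 Å for N7-C4 is exactly the calculated value and counts as a hit. The path closes with N7-C4 at 1.44 Å at the product end of the path. For the remaining new bond the calculation has C9-N8 at 1.56 Å at the transition state and C9-N8 at 1.33 Å at the product end of the path.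

How far have the bonds come? Bond orders are Wiberg bond orders in the IAO basis and charges are IAO charges, at B3LYP-D3(BJ)/def2-SVP. The computed structure has N7-C4 with a bond order of 0.43 at the transition state, C9-N8 with a bond order of 0.74 and N7-C9 with a bond order of 0.82. Beside these stands C4-N8 with a bond order of 1.29. C9-N8 has made 61% of its change in bond order, while N7-C9 has made 33% of its change in bond order. N7-C4 has made 41% of its change in bond order. The three forming and breaking bonds have made 45% of their change in bond order on average. The blind forecast that the transition state would be central holds: the transition state is central.

What does it cost to reach this structure? Energies are given in electronic energy at ωB97M-V/def2-TZVP//B3LYP-D3(BJ)/def2-SVP in the gas phase, unless something else is named, and a barrier is counted from the complex of the two partners. For the step as a whole the calculation has a reaction energy in electronic energy between the minima at the two ends of the path at ωB97M-V/def2-TZVP//B3LYP-D3(BJ)/def2-SVP in the gas phase that comes to -12.4 kcal/mol. On distortion, the electronic distortion energy of partner B at B3LYP-D3(BJ)/def2-SVP in the gas phase, 36.9 kcal/mol, is larger than that of partner A, 14.7 kcal/mol. Against this stands an electronic interaction energy of -9.8 kcal/mol between the two distorted partners at the transition state at B3LYP-D3(BJ)/def2-SVP in the gas phase. The 14.7 kcal/mol of electronic energy to distort partner A, the 36.9 kcal/mol of electronic energy to distort partner B and the electronic interaction energy of -9.8 kcal/mol between them add up to the barrier of 41.8 kcal/mol in electronic energy above the separated molecules at B3LYP-D3(BJ)/def2-SVP in the gas phase. From the complex the calculation arrives at a barrier of 54.4 kcal/mol in electronic energy above the complex of the two partners at ωB97M-V/def2-TZVP//B3LYP-D3(BJ)/def2-SVP in the gas phase. The blind forecast of 34.0 kcal/mol for the barrier in electronic energy above the complex of the two partners at ωB97M-V/def2-TZVP//B3LYP-D3(BJ)/def2-SVP in the gas phase lies 20.4 kcal/mol under the calculated value.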